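Start with what sits on the reacting atoms. In the bromoquinone `O=C1C=CC(=O)[CH:9]=[C:4]1Br` the double bond C4-C9 lies in a six-membered ring. C4 carries the bromine and is joined to one ring carbonyl carbon. C9 carries a hydrogen and is joined to the other ring carbonyl carbon. The second partner is the peracid `FC(F)(F)[C:5](=[O:3])[O:8][OH:6]`. Its outer oxygen O6 holds the proton H6 and is tied through O8 to the carbon C5, which also bears the carbonyl oxygen O3 and the trifluoromethyl group.

The products are the bromo epoxide `O=C1C=CC(=O)[C@:4]2(Br)[O:6][C@H:9]12` and the acid `[O:8]=[C:5]([OH:3])C(F)(F)F`. To get there, C4-O6 forms and C9-O6 forms, so a three-membered ring closes on the quinone. O6-O8 breaks, O6-H6 breaks, and H6-O3 forms, so the proton ends on the former carbonyl oxygen.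

What would one expect from the drawings alone? The forecaster reasoned that a double bond flanked by two carbonyl groups and carrying bromine should be a reluctant partner for an electrophilic oxygen. It reasoned that the trifluoromethyl group should make the peracid a keener oxygen donor with a good leaving group, so the barrier was expected to lie above that of a plain alkene without being prohibitive. The forecaster pictured the oxygen going over first, with the proton expected to stay on O6 until the oxygen had largely arrived. It thought that C4-O6 would therefore change before O6-H6, because the bromine-bearing carbon should pass electron density toward the incoming oxygen. The forecaster concluded that the path would run in two stages, oxygen transfer and then proton relay. To the forecaster a deactivated alkene should need well-developed bonding to carbon and a substantially broken peroxide bond at the top, so the transition state was expected to be central.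

Now the calculation, walked from the reactant end. Two conventions apply throughout: the level is B3LYP-D3(BJ)/def2-SVP in the gas phase and the energies are given in electronic energy, unless something else is named; a barrier is counted from the complex of the two partners. Also, bond orders are Wiberg bond orders in the IAO basis.

On the way to the top, the things to look at are the peroxide bond, the two contacts from O6 to the ring carbons, and the proton. 23% into the stretch of the path in which the bonds change, the electronic energy at B3LYP-D3(BJ)/def2-SVP in the gas phase stands at 19.8 kcal/mol above the complex of the two partners; C4-O6 is 2.34 Å long (bond order 0.13), C9-O6 is 2.08 Å long (0.21), H6-O3 is 1.68 Å long (0.12), O6-H6 is 1.00 Å long (0.73), O6-O8 is 1.71 Å long (0.69).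

Where is the top of the hill? The computed path shows that the transition state comes at 38% of the stretch of the path in which the bonds change. Its height comes out as a 22.6 kcal/mol barrier in electronic energy above the complex of the two partners at B3LYP-D3(BJ)/def2-SVP in the gas phase. A single-point energy on the same geometry gives a 32.9 kcal/mol barrier in electronic energy above the complex of the two partners at ωB97M-V/def2-TZVP//B3LYP-D3(BJ)/def2-SVP in the gas phase. As to the height, the blind forecast of 24.0 kcal/mol for the barrier in electronic energy above the complex of the two partners at B3LYP-D3(BJ)/def2-SVP in the gas phase lies 1.4 kcal/mol over the calculated value and counts as a hit. On the position of the saddle point, the blind forecast that the transition state would be central does not hold: judged by how far the bond changes have come, the transition state is early.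

Which of the two ring carbons does the oxygen take hold of, and when does the peroxide bond let go? For the two carbons, along the path C9-O6 changes before C4-O6. For the peroxide bond and the proton, along the path O6-H6 lags behind O6-O8. The two bonds to the proton are linked: along the path H6-O3 and O6-H6 change together. The blind forecast that C4-O6 would change before O6-H6 along the path stays open: the calculation does not settle it. Concerning the shape of the path, the forecast that the path would run in two stages does not hold: along the path the bonds change in one stage.

What remains is the product end, where the epoxide ring and the new home of the proton are the things to inspect. 100% into the stretch of the path in which the bonds change, the electronic energy at B3LYP-D3(BJ)/def2-SVP in the gas phase stands at 20.4 kcal/mol below the complex of the two partners; C4-O6 is 1.71 Å long (bond order 0.74), C9-O6 is 1.41 Å long (0.93), H6-O3 is 0.99 Å long (0.71), O6-H6 is 1.65 Å long (0.13), O6-O8 is 2.38 Å long (0.02).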